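`[H]/N=C\[C:8](O)([C:4]#C)[C-:6]=[NH2+:7]`

C6-C4 has to be made and C8-C4 has to be broken in `[H]/N=C\[C:8](O)([C:4]#C)[C-:6]=[NH2+:7]>>[H]/N=C\[C:8](O)=[C:6](\[C:4]#C)[NH2:7]`. A carbon-carbon bond forms, a carbon-carbon bond breaks, a carbon-carbon single bond becomes a double bond and a carbon-nitrogen double bond becomes a single bond: this pattern the step shares with the other members of its class, steps that start from one molecule, all from a public data set, all recomputed alike. The sorting looks at the changing bonds and at which of them share an atom, at nothing beyond in the molecule; the members hold up to 10 non-hydrogen atoms. Reading the drawing the way I read any substrate, I look at the reactant's atoms around those two bonds. It is one open-chain molecule with no ring anywhere. C8 carries four groups: a hydroxyl group, an imine group joined through its carbon, C6, and an ethynyl group joined through C4. The terminal alkyne carbon of that ethynyl group bears one hydrogen. C6 has two neighbours, C8 and N7, and bears no hydrogen. It carries a formal minus charge and is doubly bonded to N7, which carries a formal plus charge and two hydrogens. The ethynyl group shifts across from C8 to the neighbouring C6, and C4 is the atom that changes partners. C8-C6 rises to a double bond and C6-N7 drops to a single bond. At the saddle point three of the four labelled atoms form a ring, and the other labelled atom lies outside it. The product has no formal charges. C6 now bears the ethynyl group and an amino group on N7, and C8 bears the hydroxyl group and the imine group on the new double bond. Barriers from the minimum at the reactant end of the path, in electronic energy, in the gas phase, on geometries optimised at B3LYP-D3(BJ)/def2-SVP. +0.2 kcal/mol: by so much this step's barrier moves from B3LYP/def2-SVP, 27.4 kcal/mol, to B3LYP-D3(BJ)/def2-SVP, 27.6 kcal/mol. Of its class 137 steps are computed alike: for them that move has a median of +0.2 kcal/mol, and eight of ten lie between -0.4 kcal/mol and +0.6 kcal/mol: this step lies inside that span. In the median the class hardly moves, by +0.2 kcal/mol: what matters is the allowance; what carries over to a next step computed alike is the barrier at B3LYP/def2-SVP plus the class's median, with an allowance of 0.6 kcal/mol, as an estimate of the barrier at B3LYP-D3(BJ)/def2-SVP: eight of ten or more of the counted steps lay inside. Taken as it is, this step's barrier at B3LYP/def2-SVP misses the one at B3LYP-D3(BJ)/def2-SVP by 0.2 kcal/mol; once the median is added the distance is 0.0 kcal/mol (the sum: 27.6 kcal/mol): within the allowance. The 137 steps counted include this step.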